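The groups at the reacting atoms can be read off `COC(=O)[c:6]1o[cH:2][cH:3][cH:4]1.C/[N:9]=[CH:7]/c1ccoc1>>COC(=O)[C@:6]12O[C@H:2]([CH:3]=[CH:4]1)[N:9](C)[C@H:7]2c1ccoc1`. In the left-hand molecule, C6 of the furan ring carries the ester group and is bonded to the ring oxygen. C2 is the other carbon on that oxygen, and it bears a hydrogen. In the imine, C7 carries a second furan ring, and N9 carries a methyl group. As drawn, from left to right, this step is a hetero-Diels-Alder reaction of a diene with a heterodienophile. Two bonds form, C6-C7 and C2-N9. C7-N9 drops to a single bond, C6-C4 and C3-C2 each drop to a single bond, and C4-C3 rises to a double bond. The ring oxygen then bridges C2 and C6 in the bicyclic product. The transition state is exo, and its reacting atoms form a ring of six atoms.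

The forecaster reasoned that the ester group would make the diene a weaker donor. The forecaster judged that the imine would be a poor acceptor with nothing but a methyl group on its nitrogen. The forecaster thought that the furyl ring would stabilize the imine in the reactants and work against the forward direction. The forecaster argued that the ring stabilization given up by the furan would push the barrier up as well. The forecaster expected a reaction that releases energy, since two new bonds should outweigh the lost pi bonds and ring stabilization. The forecaster thought that the bicyclic framework and the quaternary carbon would limit the gain.

Here the level is ωB97M-V/def2-TZVP//B3LYP-D3(BJ)/def2-SVP in the gas phase, energies are told in electronic energy and a barrier is measured from the separated molecules, save where something else is named. At the saddle point the calculation gives a barrier that comes to 28.1 kcal/mol in electronic energy above the separated molecules at ωB97M-V/def2-TZVP//B3LYP-D3(BJ)/def2-SVP in the gas phase. The blind forecast of 27.0 kcal/mol for the barrier in electronic energy above the separated molecules at ωB97M-V/def2-TZVP//B3LYP-D3(BJ)/def2-SVP in the gas phase lies 1.1 kcal/mol under the calculated value and counts as a hit. Zero-point energy brings a barrier that comes to 29.2 kcal/mol in electronic energy with zero-point energy above the separated molecules at ωB97M-V/def2-TZVP//B3LYP-D3(BJ)/def2-SVP in the gas phase. The next kind of energy gives a barrier that comes to 28.5 kcal/mol in enthalpy above the separated molecules at ωB97M-V/def2-TZVP//B3LYP-D3(BJ)/def2-SVP in the gas phase. The harmonic treatment of the free energy yields a barrier that comes to 43.6 kcal/mol in free energy (harmonic, 1 atm) above the separated molecules at ωB97M-V/def2-TZVP//B3LYP-D3(BJ)/def2-SVP in the gas phase. Grimme's treatment of the low modes yields a barrier that comes to 44.2 kcal/mol in free energy (low modes after Grimme, 1 atm) above the separated molecules at ωB97M-V/def2-TZVP//B3LYP-D3(BJ)/def2-SVP in the gas phase.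

The standard state of a free energy names the reference at which each species is counted: a fixed pressure for a gas, a fixed molar concentration for a dissolved species. On the molar footing, the harmonic treatment shows a barrier that comes to 41.7 kcal/mol in free energy (harmonic, 1 M) above the separated molecules at ωB97M-V/def2-TZVP//B3LYP-D3(BJ)/def2-SVP in the gas phase. The low-mode treatment on that footing shows a barrier that comes to 42.3 kcal/mol in free energy (low modes after Grimme, 1 M) above the separated molecules at ωB97M-V/def2-TZVP//B3LYP-D3(BJ)/def2-SVP in the gas phase.

The path has a 6.6 kcal/mol reaction energy in electronic energy between the minima at the two ends of the path at ωB97M-V/def2-TZVP//B3LYP-D3(BJ)/def2-SVP in the gas phase. The path also has a 14.8 kcal/mol reaction energy in electronic energy between the minima at the two ends of the path at B3LYP-D3(BJ)/def2-SVP in the gas phase. The step has a 0.8 kcal/mol reaction energy in electronic energy between the separate, relaxed molecules of the two sides at ωB97M-V/def2-TZVP//B3LYP-D3(BJ)/def2-SVP in the gas phase. The blind forecast of -7.0 kcal/mol for the reaction energy in electronic energy between the separate, relaxed molecules of the two sides at ωB97M-V/def2-TZVP//B3LYP-D3(BJ)/def2-SVP in the gas phase lies 7.8 kcal/mol under the calculated value.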